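The step `Clc1ccc([N:6]=[N+:9]=[N-:7])cc1.C/[CH:2]=[CH:3]/CC#N>>C[C@@H:2]1[N:6](c2ccc(Cl)cc2)[N:9]=[N:7][C@H:3]1CC#N` has to make two new bonds, N6-C2 and N7-C3, and no bond is drawn as breaking outright. N6 and N7, the two ends of the azide chain, each take one carbon of the alkene. In the same step N6-N9 drops to a single bond, and C2-C3 drops to a single bond as well. C2 carries the methyl group, C3 carries the cyanomethyl group, and N6 keeps the chloroaryl ring. The product contains a ring of five atoms, C2, N6, N9, N7 and C3, with a double bond between N9 and N7, and the formal charges of the azide are gone. As drawn, from left to right, this step is a 1,3-dipolar cycloaddition of an azide to an alkene.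

The saddle point of this step was located at B3LYP-D3(BJ)/def2-SVP, and the minima on both sides were optimised at that level too. Every other level here is a single point on those geometries. How high is the barrier at each level, and what does going from the geometry's own level to another one do to the number? The level is B3LYP-D3(BJ)/def2-SVP in the gas phase, the energies are given in electronic energy and a barrier is counted from the separated molecules, unless something else is named.

Two further levels are at hand, M06-2X/6-311+G(d,p) and ωB97X-D/def2-SVP. Their names show that the second keeps the basis set of the geometry's own level, while the first differs from it in both parts. The shifts come ahead of the barriers themselves. Set against B3LYP-D3(BJ)/def2-SVP, M06-2X/6-311+G(d,p)//B3LYP-D3(BJ)/def2-SVP raises the barrier, counted from the separated molecules, by 5.3 kcal/mol; both barriers are in electronic energy in the gas phase. Turning to the second single-point level, set against B3LYP-D3(BJ)/def2-SVP, ωB97X-D/def2-SVP//B3LYP-D3(BJ)/def2-SVP raises the barrier, counted from the separated molecules, by 4.6 kcal/mol; both barriers are in electronic energy in the gas phase.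

The barriers can now be stated in the same order. The starting figure is a 12.2 kcal/mol barrier in electronic energy above the separated molecules at B3LYP-D3(BJ)/def2-SVP in the gas phase. The first single point yields a 17.5 kcal/mol barrier in electronic energy above the separated molecules at M06-2X/6-311+G(d,p)//B3LYP-D3(BJ)/def2-SVP in the gas phase. The remaining one yields a 16.8 kcal/mol barrier in electronic energy above the separated molecules at ωB97X-D/def2-SVP//B3LYP-D3(BJ)/def2-SVP in the gas phase.

A second question concerns the two ends of the step: how far apart do the reactants and the product lie at these levels? The geometry's own level gives a reaction energy of -29.0 kcal/mol in electronic energy between the separate, relaxed molecules of the two sides at B3LYP-D3(BJ)/def2-SVP in the gas phase. The first single point gives a reaction energy of -32.7 kcal/mol in electronic energy between the separate, relaxed molecules of the two sides at M06-2X/6-311+G(d,p)//B3LYP-D3(BJ)/def2-SVP in the gas phase. The remaining one gives a reaction energy of -35.8 kcal/mol in electronic energy between the separate, relaxed molecules of the two sides at ωB97X-D/def2-SVP//B3LYP-D3(BJ)/def2-SVP in the gas phase.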